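How high is the barrier of this step, and what do I allow for on a next step of its kind?

Let us take it slowly and begin with the groups as drawn in `COC(=O)C[S:6][O:7][CH2:1][C:5]#[CH:8]>>COC(=O)C[S@@:6]([CH:8]=[C:5]=[CH2:1])=[O:7]`. In the reactant, S6 has two neighbours: O7 and a methylene carbon that joins it to the methyl ester group. O7 links S6 to C1. C1 is a methylene carbon with two hydrogens, and its other neighbour is C5. C5 and C8 share the triple bond, and C8, the end of the alkyne, bears one hydrogen.

The step drawn here, read from left to right, is a [2,3]-sigmatropic rearrangement of a propargylic sulfenate to an allenyl sulfoxide.

Now take the bonds one at a time. C1-O7 breaks, and C1 is lost from oxygen. C8-S6 forms, a new bond from sulfur to the alkyne end. Along the three carbons, C5-C1 rises to a double bond, and C8-C5, a triple bond in the reactant, is a double bond in the product. O7 stays on S6, and O7-S6 rises to a double bond. The methyl ester group and the methylene next to S6 take part in none of these changes. At the saddle point, the reacting atoms C1, C5, C8, S6 and O7 form a ring of five atoms.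

What is new in the product is the allene chain on sulfur and the sulfoxide at S6, a stereocentre as drawn. C1 now ends that chain as a methylene group, and C8 bears sulfur and its one hydrogen.

Both barriers are electronic energies in the gas phase, counted from the reactant at its lowest located minimum, on geometries from B3LYP-D3(BJ)/def2-SVP. This step's barrier is 20.7 kcal/mol at B3LYP-D3(BJ)/def2-SVP and 21.8 kcal/mol at ωB97M-V/def2-TZVP: it moves by +1.1 kcal/mol. Its class, 65 steps computed alike, has a median of +1.4 kcal/mol for that change, with eight of ten from 0.0 kcal/mol to +2.8 kcal/mol: this step lies inside that span. For a next step of this class computed alike: add the class's median to the barrier at B3LYP-D3(BJ)/def2-SVP and allow for 1.4 kcal/mol: in eight of ten or more of these steps the sum lay that near the barrier at ωB97M-V/def2-TZVP. On this step itself 20.7 kcal/mol with the median added gives 22.1 kcal/mol, 0.3 kcal/mol from the 21.8 kcal/mol at ωB97M-V/def2-TZVP: within that allowance; with nothing added the two barriers lie 1.1 kcal/mol apart; this step is itself among the 65 steps counted.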